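Which bond forms and which one breaks in this step? Here is the drawing: `[Pd+:6]([c:1]1cccc2NC(NCC)=NS(=O)(=O)c21)(<-[OH:5][B-:3]1(OCCO1)[c:2]1ccc(F)cc1)<-[P:4](c1ccccc1)(c1ccccc1)c1ccccc1>>[Pd:6]([c:1]1cccc2NC(NCC)=NS(=O)(=O)c21)(<-[OH:5][B:3]1OCCO1)([c:2]1ccc(cc1)F)<-[P:4](c1ccccc1)(c1ccccc1)c1ccccc1` Pd6-C2 forms and C2-B3 breaks. In kind, the step is a transmetalation from a bound boronate. The phosphine is triphenylphosphine, bound through P4. Beside P4, Pd6 holds C1, a carbon of the benzene ring fused to a ring with a sulfonyl group and an ethylamino group, and the drawing gives Pd6 a positive charge. The hydroxyl oxygen O5 bridges Pd6 and B3. B3 carries a negative charge and holds O5, C2 of the fluorophenyl ring, and the oxygens of the glycol ring. C2 already touches Pd6 at the start, though the drawing shows no bond between the two. OrbMol v2 (a neural network potential) supplied both geometries and energies.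

A forecaster saw this drawing alone. The forecaster read the start as a charge-separated zwitterion, with a cationic palladium held to an anionic boronate through the bridging hydroxyl, and judged that the ipso carbon was already in place and little reorganisation remained. The forecaster also reasoned that the boronate carbon was nucleophilic, that the para fluorine hardly slowed the aryl's migration, and that palladium was strongly electrophilic in the gas phase, and so predicted a low barrier. Some cost stayed in the estimate, as C2 had to move opposite the phosphine and B3 had to begin to planarise. The forecaster then called the step clearly downhill: the charges cancelled to give a neutral diaryl palladium, and boron gained a planar, oxygen-stabilised setting, although a strong boron-carbon bond was traded away and O5 became a weaker donor. A low barrier on an exothermic step led the forecaster to place the saddle point early to central, with the forming contact already near its final length and the boron-carbon bond clearly stretched.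

Now for the calculation. This is a single step of the cycle, from a complex treated as formed. Follow the atoms along the path, beginning with the bond being made. Pd6-C2 runs from 2.36 Å in the starting form to 2.14 Å at the top of the barrier and to 2.04 Å in the final form. C2-B3 is 1.64 Å in the starting form and 1.99 Å at the top of the barrier. The potential aims to copy ωB97M-V with def2-TZVPD. Now look at boron. In the starting form the sum of the three oxygen-boron-oxygen angles at B3 is 325°, at the top of the barrier 341°, in the final form 360°. Then turn to the angles around the metal. In the starting form the angle C2-Pd6-O5 is 69°, at the top of the barrier 80°, in the final form 92°. At the top of the barrier the four atoms on Pd6 pair off, C2 across from P4 and O5 across from C1. The angle C1-Pd6-O5 runs from 173° through 171° at the top of the barrier to 177°. The bonds to the spectators complete the picture. Pd6-P4 passes from 2.25 Å in the starting form to 2.30 Å at the top of the barrier and to 2.37 Å in the final form. Pd6-C1 stands at 1.98 Å at the top of the barrier, against 1.98 Å in the starting form and 1.97 Å in the final form.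

Energies come last. Counting starts at the starting form, with gas-phase electronic energy. The computation returns a barrier of 12.1 kcal/mol. The path was traced from one starting conformer. Counted from the start, the final form is 1.3 kcal/mol lower, which leaves a barrier of 13.4 kcal/mol for the way back.

Now set the forecast beside the calculation, one verdict at a time. On the barrier the forecaster named 8.0 kcal/mol, which is 4.1 kcal/mol too low. On the end minus the start the forecaster gave -14.0 kcal/mol, which is 12.7 kcal/mol too low. On the forming bond at the transition state the forecaster named 2.18 Å, which is 0.04 Å too long. On the breaking bond at the transition state the forecaster named 1.90 Å, which is 0.09 Å too short.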